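Which bonds have to be made and broken, by their atom labels, can be read off the drawn reaction: `O=C[C:8]1([O:1][CH:3]=O)C[CH2:6]1>>O=C[C:8](C[CH2:6][CH:3]=O)=[O:1]`. Sorted by what happens to the bonds, this step stands with steps that start from one molecule, from two public data sets, recomputed at one level, in which likewise a carbon-carbon bond forms, a carbon-carbon bond breaks, a carbon-oxygen bond breaks and a carbon-oxygen single bond becomes a double bond. In the steps of one class the same bonds change and the same ones share an atom; the members have at most 10 non-hydrogen atoms.

C6-C3 has to be made, C6-C8 and C3-O1 have to be broken, and C8-O1 rises to a double bond. The starting molecule is a cyclopropane with two groups on one ring carbon, C8. One group is a formyl group, joined to C8 through its carbon. The other is a formate ester, joined to C8 through O1. O1 links C8 to C3, the formate carbon, which bears one hydrogen and a doubly bonded oxygen. The three-membered ring consists of C8, the methylene carbon C6 and one further methylene carbon, and C6-C8 is one of its sides. C3-O1 is the single bond between the formate carbon and the ester oxygen. The new bond joins C6, a ring methylene carbon with two hydrogens, to C3, which sits one bond away from O1 and two bonds away from C8. At the saddle point C6, C3, O1 and C8 form a ring of four atoms. The product is an open chain of five carbons, in which C8 is a ketone carbon bearing O1 and C3 is an aldehyde carbon bonded to C6.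

The two barriers told here count from the minimum at the reactant end of the path; in this class one molecule passes through the saddle point; all at B3LYP-D3(BJ)/def2-SVP, geometries and harmonic frequencies too, as an ideal gas at 298.15 K and 1 atm. Three terms lead from the electronic barrier to the free energy of activation: zero-point energy, thermal enthalpy, and minus the temperature times the entropy, each as a change. In free energy the barrier of this step reads 66.0 kcal/mol, in electronic energy 67.6 kcal/mol: they differ by the correction, -1.6 kcal/mol. 101 steps counted for the class: a median correction of -2.6 kcal/mol, four in five between -4.7 kcal/mol and -1.3 kcal/mol; this step's correction lies inside that range. On a further step of the class take 2.6 kcal/mol off the electronic barrier and keep a margin of 2.1 kcal/mol: that held in at least four of five counted steps. Here: 65.0 kcal/mol with the median correction, 66.0 kcal/mol by the calculation: 1.0 kcal/mol apart, inside the margin.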